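Two bonds have to be made in `C1CC1[C:5]#[N+:7][O-:4].COC(=O)[C:3]#[C:9]C(F)(F)F>>COC(=O)[c:3]1[c:5](C2CC2)[n:7][o:4][c:9]1C(F)(F)F`: C5-C3 and O4-C9. None is drawn as breaking outright. Look at the left side. C5 carries the cyclopropyl group, and it is joined by a triple bond to N7, which has a formal positive charge. O4 sits on N7 with a formal negative charge. In the other molecule, C3 carries the ester group, C9 carries the trifluoromethyl group, and C3-C9 is a triple bond. On the right side, C3, C5, N7, O4 and C9 make up a ring of five atoms, with all three substituents still in place.

The step drawn here, read from left to right, is a 1,3-dipolar cycloaddition of a nitrile oxide to an alkyne.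

Three plain questions come to mind. How high is the barrier to closing this ring? How far apart do the numbers stand from one level to another? And how much energy does the step give back at each level?

The saddle point and the minima on both sides were optimised once, at B3LYP-D3(BJ)/def2-SVP, and every other level here is a single point on those geometries. At the saddle point the reacting atoms form a ring of five atoms. For the energies, the level is B3LYP-D3(BJ)/def2-SVP in the gas phase, the energies are given in electronic energy and a barrier is counted from the separated molecules, unless something else is named. The climb to the saddle point comes out as a barrier of 3.1 kcal/mol at B3LYP-D3(BJ)/def2-SVP in the gas phase, in electronic energy, above the separated molecules.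

Now the other levels, one at a time. The first single point brings a barrier of 10.1 kcal/mol at B3LYP/6-31G(d)//B3LYP-D3(BJ)/def2-SVP in the gas phase, in electronic energy, above the separated molecules. The next has a barrier of 1.8 kcal/mol at B3LYP-D3(BJ)/6-31G(d)//B3LYP-D3(BJ)/def2-SVP in the gas phase, in electronic energy, above the separated molecules, and beside it stands a barrier of 9.4 kcal/mol at B3LYP-D3(BJ)/6-31G(d)//B3LYP-D3(BJ)/def2-SVP in the gas phase, in electronic energy, above the complex of the two partners. One caution: in a basis of this size each partner borrows the other's basis functions once the two are close, which lowers the complex and the transition state by a few kcal/mol against the separated molecules (basis-set superposition). Another functional enters with a barrier of 3.3 kcal/mol at PBE0-D3(BJ)/def2-SVP//B3LYP-D3(BJ)/def2-SVP in the gas phase, in electronic energy, above the separated molecules. Two levels remain, one functional on two basis sets. The first brings a barrier of 7.3 kcal/mol at M06-2X/6-311+G(d,p)//B3LYP-D3(BJ)/def2-SVP in the gas phase, in electronic energy, above the separated molecules. The second brings a barrier of 9.4 kcal/mol at M06-2X/def2-TZVP//B3LYP-D3(BJ)/def2-SVP in the gas phase, in electronic energy, above the separated molecules.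

Now the whole step, from the two starting molecules to the product `COC(=O)c1c(C2CC2)noc1C(F)(F)F`. The calculation starts here from a -88.3 kcal/mol reaction energy at B3LYP-D3(BJ)/def2-SVP in the gas phase, in electronic energy, between the separate, relaxed molecules of the two sides. The single points in the same order bring a -83.4 kcal/mol reaction energy at B3LYP/6-31G(d)//B3LYP-D3(BJ)/def2-SVP in the gas phase, in electronic energy, between the separate, relaxed molecules of the two sides and a -91.2 kcal/mol reaction energy at B3LYP-D3(BJ)/6-31G(d)//B3LYP-D3(BJ)/def2-SVP in the gas phase, in electronic energy, between the separate, relaxed molecules of the two sides. Next comes a -96.0 kcal/mol reaction energy at PBE0-D3(BJ)/def2-SVP//B3LYP-D3(BJ)/def2-SVP in the gas phase, in electronic energy, between the separate, relaxed molecules of the two sides. The last pair is a -88.6 kcal/mol reaction energy at M06-2X/6-311+G(d,p)//B3LYP-D3(BJ)/def2-SVP in the gas phase, in electronic energy, between the separate, relaxed molecules of the two sides and a -86.4 kcal/mol reaction energy at M06-2X/def2-TZVP//B3LYP-D3(BJ)/def2-SVP in the gas phase, in electronic energy, between the separate, relaxed molecules of the two sides.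

Back to the barrier, and to the gap between each level and the one that gave the geometries, taken in the same order. To begin with, in electronic energy in the gas phase, the change from B3LYP-D3(BJ)/def2-SVP to B3LYP/6-31G(d)//B3LYP-D3(BJ)/def2-SVP raises the barrier, counted from the separated molecules, by 7.0 kcal/mol. Next, in electronic energy in the gas phase, the change from B3LYP-D3(BJ)/def2-SVP to B3LYP-D3(BJ)/6-31G(d)//B3LYP-D3(BJ)/def2-SVP lowers the barrier, counted from the separated molecules, by 1.3 kcal/mol. With the other functional, in electronic energy in the gas phase, the change from B3LYP-D3(BJ)/def2-SVP to PBE0-D3(BJ)/def2-SVP//B3LYP-D3(BJ)/def2-SVP moves the barrier, counted from the separated molecules, by 0.2 kcal/mol: the two values count as about the same. For the last pair, in electronic energy in the gas phase, the change from B3LYP-D3(BJ)/def2-SVP to M06-2X/6-311+G(d,p)//B3LYP-D3(BJ)/def2-SVP raises the barrier, counted from the separated molecules, by 4.2 kcal/mol. And finally, in electronic energy in the gas phase, the change from B3LYP-D3(BJ)/def2-SVP to M06-2X/def2-TZVP//B3LYP-D3(BJ)/def2-SVP raises the barrier, counted from the separated molecules, by 6.3 kcal/mol.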